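In `C[Si](C)(C)[C:3]1=[CH:2][C:7](=O)[C@H:5]1C#N>>C[Si](C)(C)/[C:3]([CH:2]=[C:7]=O)=[CH:5]\C#N`, one bond has to be broken, C7-C5, and no pair of atoms that stands unbonded on the left is bonded on the right. The step drawn here, read from left to right, is an electrocyclic ring opening of a cyclobutenone to a vinylketene. The molecule on the left holds a four-membered ring. Its ring atoms are C3, C2, C7 and C5, in that sequence, with a double bond between C2 and C3 and a carbonyl group at C7. C5 is a drawn stereocentre bearing the cyano group and a hydrogen, and C3 bears the trimethylsilyl group. The molecule on the right is an open chain in which the same four carbons run C5, C3, C2, C7, with the oxygen on C7 at the end of the chain. C7-C2 rises to a double bond, which gives the ketene unit of C2, C7 and that oxygen. C2-C3 drops to a single bond. C3-C5 rises to a double bond. The stereocentre at C5 is gone on the right. In its place the drawing fixes a geometry at C3-C5: the trimethylsilyl group and the cyano group stand on the same side of that double bond. The class is one in which one molecule becomes another; both reaction energies are differences between the minima at the two ends of the path, product side less reactant side; the level is B3LYP-D3(BJ)/def2-SVP in the gas phase, for geometries and harmonic frequencies too. This step's reaction energy is -7.7 kcal/mol in electronic energy and -8.4 kcal/mol with zero-point energy: a correction of -0.7 kcal/mol. The correction is a change in zero-point energy, the energy that every vibration keeps even at absolute zero: no molecule is gained or lost here, so the correction reflects stiffer or softer vibrations, not more or fewer of them. Whatever the class, over 550 computed steps in which one molecule becomes another, the largest with 23 non-hydrogen atoms, the median of the corrections is +0.3 kcal/mol and four in five fall between -1.0 kcal/mol and +2.1 kcal/mol; a step of an unknown class can go by its electronic reaction energy alone, give or take 1.8 kcal/mol. Counting this class alone, 127 steps give a median correction of -0.9 kcal/mol, four in five between -1.3 kcal/mol and -0.5 kcal/mol; this step's own correction lies inside that range. With the class known, take 0.9 kcal/mol off a further step's electronic reaction energy to get the one with zero-point energy, with a margin of 0.4 kcal/mol (how far that range reaches from its median); a margin here is on the correction alone, not on the reaction energy's own accuracy. This step by the coarser rule: -7.7 kcal/mol unchanged, against -8.4 kcal/mol from the calculation, a gap of 0.7 kcal/mol, inside that rule's margin of 1.8 kcal/mol. The class's rule on this step: -7.7 kcal/mol less 0.9 kcal/mol gives -8.6 kcal/mol, 0.2 kcal/mol from the computed -8.4 kcal/mol, inside the class's margin of 0.4 kcal/mol; of the two the class's rule lands nearer.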